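Can you walk me along this step, from the left side to the right: `FC(F)C[C@:3]1([Cl:2])[N:9]=[N:1]1>>FC(F)C[C:3][Cl:2].[N:9]#[N:1]`?

Gladly, and we start with the bonds. Nothing is drawn as forming here; C3-N9 and C3-N1 are the two bonds that break. Now read the left side slowly. The reactant holds a three-membered ring of one carbon and two nitrogens. The ring carbon is C3, and the two nitrogens are N9 and N1, joined to each other by a double bond. C3 also carries Cl2 and a side chain: a methylene group whose neighbouring carbon bears two fluorines. That side chain is drawn unchanged on both sides of the arrow, and Cl2 stays on C3 as drawn.

Next, count the neighbours of C3. There are four on the left: N9, N1, Cl2 and the methylene carbon. There are two on the right: Cl2 and the methylene carbon. That loss of two neighbours is the whole drawn change at C3. N9 and N1 stand on the right as a molecule of their own, drawn with a triple bond.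

The step drawn here, read from left to right, is a loss of dinitrogen from a diazirine to a carbene. The path has a single stage.

Two conventions come next, and they hold for everything below. Barriers are counted from the minimum at the reactant end of the path; unless something else is named they are given in electronic energy, in the gas phase, at B3LYP-D3(BJ)/def2-SVP. By bond order is meant the Wiberg bond order in the IAO basis.

With those in hand, keep your eye on C3, N9 and N1 as we move along the path. Where does the transition state lie? The transition state lies at 36% of the stretch of the path in which the bonds change. Stay at that point and look at C3-N9 and C3-N1: 36% into the stretch of the path in which the bonds change, the electronic energy at B3LYP-D3(BJ)/def2-SVP in the gas phase stands at 33.4 kcal/mol above the minimum at the reactant end of the path; C3-N9 is 1.77 Å long (bond order 0.63), C3-N1 is 2.09 Å long (0.49). How far have the two breaking bonds come there? The two breaking bonds have made 41% of their change in bond order at the transition state, on average: by that measure (under 40% early, over 60% late) it is central; where it lies on the way, in per cent of the stretch, is another measure.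

How high is the climb to that point? The calculation arrives at a barrier in electronic energy above the minimum at the reactant end of the path at B3LYP-D3(BJ)/def2-SVP in the gas phase that comes to 33.4 kcal/mol, and right beside it stands a barrier in electronic energy above the minimum at the reactant end of the path at ωB97M-V/def2-TZVP//B3LYP-D3(BJ)/def2-SVP in the gas phase that comes to 34.5 kcal/mol.

Now go on along the path and look once more at C3-N9 and C3-N1, the two bonds from C3 to the nitrogens: 99% into the stretch of the path in which the bonds change, the electronic energy at B3LYP-D3(BJ)/def2-SVP in the gas phase stands at 17.6 kcal/mol above the minimum at the reactant end of the path; C3-N9 is 2.54 Å long (bond order 0.06), C3-N1 is 2.79 Å long (0.04). The point at 99% of that stretch is not the path's end: its energy stands 5.4 kcal/mol above the minimum at the product end of the path. For the whole step the calculation finds a 12.2 kcal/mol reaction energy in electronic energy between the minima at the two ends of the path at B3LYP-D3(BJ)/def2-SVP in the gas phase.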